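Bonds to make and break, atom by atom, in `C[C:6]#[N+:2][O-:4].O=[N+]([O-])/[CH:1]=[CH:5]/C1CC1>>C[C:6]1=[N:2][O:4][C@@H:5](C2CC2)[C@@H:1]1[N+](=O)[O-]`: C6-C1 and O4-C5 are the new ones, and nothing is cut outright. As drawn, from left to right, this step is a 1,3-dipolar cycloaddition of a nitrile oxide to an alkene. The left side holds two molecules. One is acetonitrile oxide: a methyl group on C6, a triple bond from C6 to N2, the positive formal charge on N2, and the negative formal charge on O4, which is bonded to N2. The other is a nitroalkene with a trans double bond between C1 and C5: C1 carries the nitro group and one hydrogen, and C5 carries a cyclopropyl group and one hydrogen. The right side is one molecule, an isoxazoline, whose five-membered ring reads C6, N2, O4, C5, C1. C6-C1 forms and joins the nitrile carbon to the nitro-bearing carbon. O4-C5 forms and joins the oxide oxygen to the cyclopropyl-bearing carbon. C6-N2 is drawn triple on the left and double on the right, and C1-C5 drops to a single bond. The formal charges on N2 and O4 are gone in the product. C1 and C5 are stereocentres there, each drawn with a set configuration. The two levels differ in how the energy is computed, not in the structures: the geometries are those of B3LYP-D3(BJ)/def2-SVP; by reaction energy is meant the difference between the separate, relaxed molecules of the two sides; the energies are electronic, in the gas phase. This step's reaction energy reads -32.7 kcal/mol at B3LYP/def2-SVP and -39.6 kcal/mol at B3LYP-D3(BJ)/def2-SVP: the reaction energy shifts by -6.9 kcal/mol. In this class, with 1,539 steps counted, the median shift is -7.3 kcal/mol and eight of ten fall between -8.8 kcal/mol and -5.9 kcal/mol; this step is among those counted and lies inside that span. For a further step in this class, the reaction energy at B3LYP-D3(BJ)/def2-SVP is estimated as the one at B3LYP/def2-SVP less 7.3 kcal/mol, give or take 1.5 kcal/mol (how far that span reaches from its median); the margin tells how well the one level can stand in for the other in this class, not how accurate either is. On this step: -32.7 kcal/mol less 7.3 kcal/mol gives -40.0 kcal/mol, where B3LYP-D3(BJ)/def2-SVP gives -39.6 kcal/mol, 0.4 kcal/mol away, inside the margin.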